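`CC[C:6]1=[CH:5][CH:8]=[CH:7][CH2:4][S:1]1>>CC[C:6](/[CH:5]=[CH:8]\[CH:7]=[CH2:4])=[S:1]`

`COC(=O)[C:6]1=[CH:5][CH:8]=[CH:7][CH2:4][S:1]1>>COC(=O)[C:6](/[CH:5]=[CH:8]\[CH:7]=[CH2:4])=[S:1]`

Taken from left to right as drawn, each of the two reactions is a six-electron ring opening of a 2H-thiopyran, in which the bond from sulfur to the saturated ring carbon breaks, to an open-chain thiocarbonyl compound with a cis middle double bond.

The same skeleton and the same bond changes run through both reactions, so one account serves the ethyl member and the methoxycarbonyl member alike. On the left-hand side of each stands a six-membered ring of one sulfur and five carbons. S1 is bonded to C6 and to C4, the ring's methylene carbon, and the ring double bonds are C5-C6 and C7-C8. On the right-hand side the ring is gone, and an open chain runs from sulfur at one end to a terminal methylene at the other, through C6, C5, C8, C7 and C4. To get from the left-hand drawing to the right-hand one, S1-C4 breaks. S1-C6 rises to a double bond, which makes a thiocarbonyl group. C8-C5 rises to a double bond, and C4-C7 rises to a double bond. C5-C6 drops to a single bond, and C7-C8 drops to a single bond. The one group that changes is the substituent on C6: ethyl in the ethyl member, methoxycarbonyl in the methoxycarbonyl member. On both sides of each reaction it sits directly on C6, an atom whose bonds change: on a ring carbon bonded to S1 at the left, on the thiocarbonyl carbon at the right.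

Both reaction energies are defined alike: the difference between the reactant and the product, each at its lowest located minimum, with the left-hand side subtracted; at neither level is a structure relaxed again: reactants and products stand as optimised at B3LYP-D3(BJ)/def2-SVP; lower means more negative or less positive, and a lower member is named only where the two differ by more than 1.0 kcal/mol; the reaction energies compared are electronic ones, for the gas phase.

At B3LYP-D3(BJ)/def2-SVP the reaction energy of the ethyl member is 14.9 kcal/mol and that of the methoxycarbonyl member 19.2 kcal/mol: a difference of 4.3 kcal/mol, and the ethyl member lies lower.

The reaction energies at B3LYP-D3(BJ)/def2-TZVP are 15.0 kcal/mol (the ethyl member) and 19.9 kcal/mol (the methoxycarbonyl member): a difference of 4.9 kcal/mol, and the ethyl member lies lower.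

On paper, the methoxycarbonyl member's reaction forwards and the ethyl member's backwards add up to an exchange, whose energy is the methoxycarbonyl member's reaction energy less the ethyl member's.

Putting B3LYP-D3(BJ)/def2-TZVP in place of B3LYP-D3(BJ)/def2-SVP shifts the ethyl member's reaction energy by +0.1 kcal/mol and the methoxycarbonyl member's by +0.7 kcal/mol; the difference between the two changes by 0.6 kcal/mol, from +4.3 kcal/mol to +4.9 kcal/mol.

In this class, where 263 pairs of 242 reactions are counted, 0.4 kcal/mol is the median size of a difference's change, 0.6 kcal/mol that of a reaction energy's shift; in eight pairs out of ten the change is 0.7 kcal/mol or less; 222 pairs can be ranked at B3LYP-D3(BJ)/def2-SVP, and at B3LYP-D3(BJ)/def2-TZVP the ranking is unchanged in 216, reversed in none and lost, as too close, in 6; this pair is one of the pairs counted for the class.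

Looking ahead to the next pair of this class, estimate the difference at B3LYP-D3(BJ)/def2-TZVP by the one at B3LYP-D3(BJ)/def2-SVP; eight times out of ten the two lie within 0.7 kcal/mol; the ranking is kept in 216 of 222 ranked pairs; for a single reaction energy the median shift is 0.6 kcal/mol: above a difference's 0.4 kcal/mol, yet under twice that; agreement between the two settings is counted; the accuracy of either level is a separate matter.

The rule, applied to this pair, misses by 0.6 kcal/mol, within the 0.7 kcal/mol allowed; the ranking is the same both times: the ethyl member lies lower at B3LYP-D3(BJ)/def2-SVP and at B3LYP-D3(BJ)/def2-TZVP.

How often such an estimate holds was counted on some computed cases of the class; for further cases it may hold less often.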